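How high is the barrier of this step, when one saddle point can apparently be quoted as several different numbers?

Good question, so let us take it slowly and start with the drawing: `COC(OC)[B:4](C(OC)OC)[CH2:3][C:6]#[N:7]>>COC(OC)[B:4](C(OC)OC)[N:7]=[C:6]=[CH2:3]`. B4 carries two identical groups, each a carbon bearing two methoxy groups, and its third bond goes to the methylene carbon C3. C3 is joined to C6, the carbon of the cyano group, and N7 is the cyano nitrogen. On the product side, B4 is bonded to N7, and C3, C6 and N7 form a chain of two double bonds. B4-N7 forms and B4-C3 breaks. C3-C6 rises to a double bond, and C6-N7 drops to a double bond. As drawn, from left to right, this step is a 1,3 shift of boron from carbon to nitrogen in alpha-boryl nitriles.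

From these structures one would expect B4 to be electron-poor and to offer an empty p orbital to the nitrogen lone pair. The forecaster reasoned that the linear cyano group should bend before the new bond can take shape. The forecaster thought that the bond from boron to the methylene carbon should be strong. The forecaster concluded that these costs should outweigh the help from the lone pair. For the overall energy, the new boron-nitrogen bond was expected to gain from pi donation into the empty boron orbital. The forecaster reasoned that the lost boron-carbon bond and the lost triple bond should nearly cancel that gain, and it concluded that the product should lie above the reactant.

Now we fix what we are counting. The setting, unless another is named: electronic energy, ωB97M-V/def2-TZVP//B3LYP-D3(BJ)/def2-SVP, the gas phase, with a barrier measured from the minimum at the reactant end of the path. For the saddle point, the calculation gives a barrier of 23.6 kcal/mol at ωB97M-V/def2-TZVP//B3LYP-D3(BJ)/def2-SVP in the gas phase, in electronic energy, above the minimum at the reactant end of the path. On the height of this climb: the blind forecast of 27.0 kcal/mol for the barrier in electronic energy above the minimum at the reactant end of the path at ωB97M-V/def2-TZVP//B3LYP-D3(BJ)/def2-SVP in the gas phase lies 3.4 kcal/mol over the calculated value.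

That is only the first of the possible numbers. Zero-point energy is the vibrational energy that a molecule keeps even in its lowest state. Including it brings us to a barrier of 23.1 kcal/mol at ωB97M-V/def2-TZVP//B3LYP-D3(BJ)/def2-SVP in the gas phase, in electronic energy with zero-point energy, above the minimum at the reactant end of the path. Enthalpy is the next kind, and there we find a barrier of 22.5 kcal/mol at ωB97M-V/def2-TZVP//B3LYP-D3(BJ)/def2-SVP in the gas phase, in enthalpy, above the minimum at the reactant end of the path. Free energy in its plain form comes out as a barrier of 24.5 kcal/mol at ωB97M-V/def2-TZVP//B3LYP-D3(BJ)/def2-SVP in the gas phase, in free energy (harmonic, 1 atm), above the minimum at the reactant end of the path. The low-mode treatment brings a barrier of 23.9 kcal/mol at ωB97M-V/def2-TZVP//B3LYP-D3(BJ)/def2-SVP in the gas phase, in free energy (low modes after Grimme, 1 atm), above the minimum at the reactant end of the path. Changing the standard state gives a barrier of 24.5 kcal/mol at ωB97M-V/def2-TZVP//B3LYP-D3(BJ)/def2-SVP in the gas phase, in free energy (harmonic, 1 M), above the minimum at the reactant end of the path. With both choices made, we stand at a barrier of 23.9 kcal/mol at ωB97M-V/def2-TZVP//B3LYP-D3(BJ)/def2-SVP in the gas phase, in free energy (low modes after Grimme, 1 M), above the minimum at the reactant end of the path.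

Finally, let us look at where the step leads. The geometry level reports a -5.6 kcal/mol reaction energy at B3LYP-D3(BJ)/def2-SVP in the gas phase, in electronic energy, between the minima at the two ends of the path. The path closes with a 1.4 kcal/mol reaction energy at ωB97M-V/def2-TZVP//B3LYP-D3(BJ)/def2-SVP in the gas phase, in electronic energy, between the minima at the two ends of the path. The blind forecast of 4.0 kcal/mol for the reaction energy in electronic energy between the minima at the two ends of the path at ωB97M-V/def2-TZVP//B3LYP-D3(BJ)/def2-SVP in the gas phase lies 2.6 kcal/mol over the calculated value.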